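`CC/[CH:7]=[CH:1]/[CH2:2][O:5][C:8](N(C)C)=[CH2:6]`

Two bonds define this step as drawn: C6-C7 forms and O5-C2 breaks. The reactant `CC/[CH:7]=[CH:1]/[CH2:2][O:5][C:8](N(C)C)=[CH2:6]` carries a terminal methylene carbon, C6, doubly bonded to C8, which also bears the dimethylamino group and the oxygen O5. O5 is linked through the methylene carbon C2 to the alkene C1-C7, whose outer end C7 holds an ethyl group. In the product `CC[C@@H:7]([CH2:6][C:8](N(C)C)=[O:5])[CH:1]=[CH2:2]` the remaining four bonds of the array have exchanged their roles. C8-O5 rises to a double bond. C2-C1 rises to a double bond. C6-C8 drops to a single bond. C1-C7 drops to a single bond. C7 is a stereocentre in the product, joined to C6, to C1, to the ethyl group and to one hydrogen.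

At the saddle point the reacting atoms form a ring of six atoms, and its shape is a chair. The saddle point and the minima on both sides were optimised at B3LYP-D3(BJ)/def2-SVP in the gas phase; every other level discussed below is a single-point evaluation on those structures.

What remains open can be put as three questions. How high is the barrier at the level that supplied the structures? What does each of the other levels give for the same quantity? And what does each give for the energy of the reaction? A convention comes ahead of the answers: what follows is electronic energy at B3LYP-D3(BJ)/def2-SVP in the gas phase wherever nothing else is named, with each barrier counted from the reactant at its lowest located minimum.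

For the climb to the chair saddle point the calculation returns a barrier of 20.1 kcal/mol in electronic energy above the reactant at its lowest located minimum at B3LYP-D3(BJ)/def2-SVP in the gas phase. The accompanying quantity for the whole step is a reaction energy of -31.3 kcal/mol in electronic energy between the separate, relaxed molecules of the two sides at B3LYP-D3(BJ)/def2-SVP in the gas phase.

The next level to consider keeps the name of the geometry's own level but for its basis set. Here the computed value is a barrier of 19.5 kcal/mol in electronic energy above the reactant at its lowest located minimum at B3LYP-D3(BJ)/def2-TZVP//B3LYP-D3(BJ)/def2-SVP in the gas phase. As for the shift, in electronic energy in the gas phase, the change from B3LYP-D3(BJ)/def2-SVP to B3LYP-D3(BJ)/def2-TZVP//B3LYP-D3(BJ)/def2-SVP moves the barrier, counted from the reactant at its lowest located minimum, by 0.6 kcal/mol, which counts as about the same. The step as a whole shows a reaction energy of -30.8 kcal/mol in electronic energy between the separate, relaxed molecules of the two sides at B3LYP-D3(BJ)/def2-TZVP//B3LYP-D3(BJ)/def2-SVP in the gas phase.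

A third level then enters, and it yields a barrier of 22.2 kcal/mol in electronic energy above the reactant at its lowest located minimum at PBE0-D3(BJ)/def2-TZVP//B3LYP-D3(BJ)/def2-SVP in the gas phase. Set against the starting level, in electronic energy in the gas phase, the change from B3LYP-D3(BJ)/def2-SVP to PBE0-D3(BJ)/def2-TZVP//B3LYP-D3(BJ)/def2-SVP raises the barrier, counted from the reactant at its lowest located minimum, by 2.1 kcal/mol. Across the two sides of the equation one finds a reaction energy of -31.5 kcal/mol in electronic energy between the separate, relaxed molecules of the two sides at PBE0-D3(BJ)/def2-TZVP//B3LYP-D3(BJ)/def2-SVP in the gas phase.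

The fourth level completes the series with a barrier of 24.4 kcal/mol in electronic energy above the reactant at its lowest located minimum at ωB97X-D/6-311+G(d,p)//B3LYP-D3(BJ)/def2-SVP in the gas phase. Its result for the overall step is a reaction energy of -34.2 kcal/mol in electronic energy between the separate, relaxed molecules of the two sides at ωB97X-D/6-311+G(d,p)//B3LYP-D3(BJ)/def2-SVP in the gas phase. For the barrier, in electronic energy in the gas phase, the change from B3LYP-D3(BJ)/def2-SVP to ωB97X-D/6-311+G(d,p)//B3LYP-D3(BJ)/def2-SVP raises the barrier, counted from the reactant at its lowest located minimum, by 4.3 kcal/mol.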